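Exam question: the azide `COC(=O)C[N:2]=[N+:7]=[N-:1]` meets the alkene `[CH2:8]=[C:3](C)C` and can close a ring in two orientations; what does each path look like at its transition state, and can the calculation separate them?

Both paths start from these two molecules, and both end in a five-membered ring built from the same five atoms. The azide brings a chain of three nitrogens: N2 carries the methylene group that leads on to the ester group, N7 is the middle atom, and N1 is the terminal nitrogen. The alkene brings two carbons: C3 carries two methyl groups, and C8 is an unsubstituted methylene end. On either path two bonds form, each one joining an end of the azide chain to a carbon of the alkene. N7 takes part in neither of them. On either path C3-C8 drops to a single bond, and N2-N7 drops to a single bond as well. All of this is common ground, and the paths part only over which carbon goes to which nitrogen.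

One path joins the substituted carbon to the terminal nitrogen: `COC(=O)C[N:2]=[N+:7]=[N-:1].C[C:3](C)=[CH2:8]>>COC(=O)C[N:2]1[N:7]=[N:1][C:3](C)(C)[CH2:8]1`. Here N2-C8 forms and N1-C3 forms, and the product is `COC(=O)C[N:2]1[CH2:8][C:3](C)(C)[N:1]=[N:7]1`, with the two methyl groups on the ring carbon bonded to N1. The other path joins the substituted carbon to the substituted nitrogen: `COC(=O)C[N:2]=[N+:7]=[N-:1].C[C:3](C)=[CH2:8]>>COC(=O)C[N:2]1[N:7]=[N:1][CH2:8][C:3]1(C)C`. Here N2-C3 forms and N1-C8 forms, and the product is `COC(=O)C[N:2]1[N:7]=[N:1][CH2:8][C:3]1(C)C`, with the carbon that carries the two methyl groups bonded directly to N2, the nitrogen that carries the side chain.

Three questions are open. How far have the new bonds come at each transition state? How high is each barrier, counted from the shared starting point? And do the bond lengths or the product energies set the two paths apart?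

Throughout, bond orders are Wiberg bond orders in the IAO basis, at B3LYP-D3(BJ)/def2-SVP.

Start with the path that joins the substituted carbon to the terminal nitrogen. At its saddle point the reacting atoms form a ring of five atoms, and the optimised structure has 2.17 Å for N2-C8 and 2.18 Å for N1-C3 at the transition state of the substituted carbon at terminal nitrogen path. How far have these two bonds come? N2-C8 has covered 33% of the way to its product bond order, and N1-C3 has covered 34% of the way to its product bond order.

Turn to the path that joins the substituted carbon to the substituted nitrogen. Its saddle point also holds a ring of five reacting atoms, and here the calculation shows 2.21 Å for N2-C3 and 2.12 Å for N1-C8 at the transition state of the substituted carbon at substituted nitrogen path. The same question goes to this pair of bonds. N2-C3 has covered 30% of the way to its product bond order, and N1-C8 has covered 38% of the way to its product bond order.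

Both saddle points are now in hand, and the energies come next. For these, the setting, unless another is named: electronic energy, ωB97M-V/def2-TZVP//B3LYP-D3(BJ)/def2-SVP, the gas phase, with a barrier measured from the separated molecules. How high is each barrier? The barrier in electronic energy above the separated molecules at ωB97M-V/def2-TZVP//B3LYP-D3(BJ)/def2-SVP in the gas phase on the substituted carbon at terminal nitrogen path, 20.9 kcal/mol, and that on the substituted carbon at substituted nitrogen path, 20.2 kcal/mol, are about the same. How wide is the gap between them? The barrier in electronic energy above the separated molecules at ωB97M-V/def2-TZVP//B3LYP-D3(BJ)/def2-SVP in the gas phase of the substituted carbon at substituted nitrogen path and that of the substituted carbon at terminal nitrogen path lie 0.7 kcal/mol apart, which counts as about the same. Does that gap name a path? The substituted carbon at substituted nitrogen path and the substituted carbon at terminal nitrogen path lie too close to name a winner.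

What remains is what sets the two transition states apart, one question at a time. Are the two new bonds of each path equal in length? N2-C8 at the transition state of the substituted carbon at terminal nitrogen path, 2.17 Å, and N1-C3, 2.18 Å, are about the same. On the other path, N1-C8 at the transition state of the substituted carbon at substituted nitrogen path, 2.12 Å, is shorter than N2-C3, 2.21 Å. Where does each saddle point stand along its path? The transition state is early in both paths.

Past the saddle points lie the two products, two different rings from the same atoms. The reaction energy in electronic energy between the separate, relaxed molecules of the two sides at ωB97M-V/def2-TZVP//B3LYP-D3(BJ)/def2-SVP in the gas phase on the substituted carbon at terminal nitrogen path, -33.5 kcal/mol, is lower than that on the substituted carbon at substituted nitrogen path, -30.7 kcal/mol. One pair of barriers remains for comparison. The barrier in electronic energy above the separated molecules at B3LYP-D3(BJ)/def2-SVP in the gas phase on the substituted carbon at terminal nitrogen path, 14.2 kcal/mol, and that on the substituted carbon at substituted nitrogen path, 13.4 kcal/mol, are about the same.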